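Notes to self on one cycloaddition, forecast against calculation. The forecaster thought at once of a dipolar cycloaddition on seeing the two structures. Before going into that reasoning, the names and labels I will use throughout: partner A is `CN(C)C(=O)[CH:7]=[N+:8]=[N-:4]`, which bears N4, C7 and N8, and partner B is `[CH2:1]=[C:5](C)[N+](=O)[O-]`, which bears C1 and C5. The whole labelled reaction is `CN(C)C(=O)[CH:7]=[N+:8]=[N-:4].C[C:5]([N+](=O)[O-])=[CH2:1]>>CN(C)C(=O)[C@@H:7]1[N:8]=[N:4][CH2:1][C@:5]1(C)[N+](=O)[O-]`. Reading the drawings only: C7-C5 forms and N4-C1 forms, so a five-membered ring closes, and the product `CN(C)C(=O)[C@@H:7]1[N:8]=[N:4][CH2:1][C@:5]1(C)[N+](=O)[O-]` carries the dimethylamide group on C7 and both the methyl group and the nitro group on C5. C1 is the methylene end of the alkene. N4 is the terminal nitrogen of the diazo unit.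

Now the forecast, retold briefly. The forecaster reasoned that the nitro group would make the alkene a good acceptor, with that that accepting character gathered at the methylene end. It reasoned that the terminal nitrogen should keep a good share of the nucleophilic density of the diazo unit. The forecaster concluded that the nitrogen-to-methylene contact should organise the transition state and should be the tighter of the two contacts. The other contact was expected to stay farther out, since the forecaster thought that a carbon already bearing two groups would be awkward to approach. The forecaster judged that both contacts would still be long against their final values, so it expected an early transition state. On the barrier, the forecaster argued that the nitro group should help. It thought that the amide on the diazo carbon would take away some nucleophilic push, and that the substituted carbon would cost something as well. From these considerations the forecaster guessed one value for the barrier and one length for each new bond.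

On to the optimised saddle point, where the reacting atoms form a ring of five atoms, with the amide carbonyl group s-trans to the reacting C7-N8 bond, and the path has a single stage. I start with the geometry, bond by bond. The carbon-carbon contact comes out as C7-C5 at 2.27 Å at the transition state, against C7-C5 at 1.56 Å at the product end of the path. The blind forecast of 2.55 Å for C7-C5 at the transition state came out 0.28 Å too long. For the nitrogen-carbon contact the optimised structure has N4-C1 at 2.08 Å, and the same bond ends as N4-C1 at 1.48 Å at the product end of the path. On this second length, the blind forecast of 2.25 Å for N4-C1 at the transition state came out 0.17 Å too long.

Next question: how far have the bonds come in terms of electrons and not just distance? A convention to fix for these notes: the bond orders are of Wiberg's kind, in the IAO basis and the charges are IAO charges, at B3LYP-D3(BJ)/def2-SVP. In those terms C7-C5 stands at 34% of its change in bond order at the transition state, and N4-C1 stands at 41% of its change in bond order. For the pair, the two forming bonds have made 37% of their change in bond order on average, and the calculation also assigns a synchronicity of 0.90 at the transition state. The alkene bond itself shows a C5-C1 bond order of 1.46 at the transition state. As for where the saddle point lies along the path, the blind forecast that the transition state would be early holds: the transition state is early.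

Some charge does move between the two molecules: partner A has given up 0.12 e of charge at the transition state.

Last, the energies. Convention, stated once: barriers are counted from the separated molecules; unless something else is named they are given in electronic energy, in the gas phase, at M06-2X/def2-TZVP//B3LYP-D3(BJ)/def2-SVP. At the level of the geometry I can split the climb into parts: the 26.8 kcal/mol of electronic energy to distort partner A, the 10.4 kcal/mol of electronic energy to distort partner B and the electronic interaction energy of -26.2 kcal/mol between them add up to the barrier of 11.0 kcal/mol in electronic energy above the separated molecules at B3LYP-D3(BJ)/def2-SVP in the gas phase. The overall step has a reaction energy of -26.5 kcal/mol in electronic energy between the separate, relaxed molecules of the two sides at M06-2X/def2-TZVP//B3LYP-D3(BJ)/def2-SVP in the gas phase. The number that I want to remember for this pair is a barrier of 19.2 kcal/mol in electronic energy above the separated molecules at M06-2X/def2-TZVP//B3LYP-D3(BJ)/def2-SVP in the gas phase. Concerning that height, the blind forecast of 13.0 kcal/mol for the barrier in electronic energy above the separated molecules at M06-2X/def2-TZVP//B3LYP-D3(BJ)/def2-SVP in the gas phase came out 6.2 kcal/mol too low.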